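The question is at what point of its path the saddle point of the step `O=[C:3]=[CH:6]F.O=[N+]([O-])c1cccc([CH:5]=[O:2])c1>>O=[N+]([O-])c1cccc([C@@H:5]2[C@@H:6](F)[C:3](=O)[O:2]2)c1` lies, and where that places it among the steps of its class.

Two bonds have to be made, C6-C5 and C3-O2, and no bond has to be broken outright. C6-C5 forms between the ketene carbon that bears the fluorine and the formyl carbon of the aldehyde. C3-O2 forms between the ketene carbon that carries the oxygen and the formyl oxygen. In the same step, C6-C3 drops to a single bond, and C5-O2 drops to a single bond.

The partners are the ketene `O=C=CF` and the aldehyde `O=Cc1cccc([N+](=O)[O-])c1`, and the product is `O=C1O[C@H](c2cccc([N+](=O)[O-])c2)[C@H]1F`. As drawn, from left to right, this step is a [2+2] cycloaddition of a ketene with a carbonyl compound to a beta-lactone.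

In the ketene, C3 is doubly bonded to C6 and to an oxygen that stays outside the list of changing bonds. C6 bears a fluorine and a hydrogen, so one of the reacting atoms carries a halogen directly. In the aldehyde, C5 is doubly bonded to O2 and bears a hydrogen and a benzene ring. That benzene ring carries a nitro group meta to the carbon that bears C5, so the nitro group stands on the ring and on no reacting atom. Its nitrogen is drawn with a formal positive charge and one of its oxygens with a formal negative charge, and the nitro group is drawn the same way on both sides of the arrow.

The product holds one four-membered ring, made of three carbons and one oxygen, beside the benzene ring. In that ring, C3 stands between C6 and O2 and carries its other oxygen as a carbonyl group, while C5 stands between O2 and C6. C6 bears the fluorine and a hydrogen, and C5 bears a hydrogen and the nitrophenyl group; both are drawn as stereocentres.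

What remains to be settled is where the saddle point lies on the path between the complex of the two partners and this product.

At B3LYP-D3(BJ)/def2-SVP in the gas phase: electronic energies, counted from the complex of the two partners; a bond's progress is the share made of its change in Wiberg bond order between the path's two ends. The step has a barrier of 13.7 kcal/mol and a reaction energy of -32.3 kcal/mol. The saddle point has C6-C5 at 2.57 Å (bond order 0.18) and C3-O2 at 1.76 Å (bond order 0.44). 30%: so far, on the mean, the two forming bonds have come at the saddle point; over 342 steps of the class, computed alike, the median is 34%, and the middle eight tenths run from 29% to 41%: this step lies at the lower edge of that span, within a point of its end. Halved at the median of their reaction energies, -30.7 kcal/mol, these steps show a median of 32% at the saddle points of the more downhill half and of 36% in the other half: 4 points apart, the more downhill half the less far along, but step by step the tie is weak (a correlation of +0.33 between reaction energy and progress; under +0.50): in this class the two halves do not part clearly; this step is of the more downhill half. From class to class: of the 87 classes computed alike, the third whose median reaction energies are the most downhill (-107.9 kcal/mol to -31.5 kcal/mol) has its classes' saddle points at a median of 27%, the middle third 39%, the third at the uphill end (-9.5 kcal/mol to +39.7 kcal/mol) 51%; this step's class, at -30.7 kcal/mol, is of the middle third; for related steps textbooks know this direction, the more downhill the earlier the saddle point, as the Hammond postulate. On a next step of this step's class allow for 7 points to either side of the class's median: eight of ten or more of its steps lie within that.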